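The first thought on seeing `CC(=O)[C:4]#[N+:1][N-:6]C.C[C:8](C=O)=[CH2:7]>>CC(=O)[C:4]1=[N:1][N:6](C)[CH2:7][C@:8]1(C)C=O` is that no bond breaks outright. Two bonds form, C4-C8 and N6-C7, and they close a five-membered ring. C4 carries the acetyl group and is drawn triply bonded to N1, and N1 is joined to N6, which carries a methyl group. C8 carries a methyl group and a formyl group and is double-bonded to the terminal methylene C7. In the product, C8-C7 drops to a single bond and C4-N1 drops to a double bond. As drawn, from left to right, this step is a 1,3-dipolar cycloaddition of a nitrile imine to an alkene. Partner A is `C[N-:6][N+:1]#[C:4]C(C)=O`, which bears N1, C4 and N6, and partner B is `[CH2:7]=[C:8](C)C=O`, which bears C7 and C8.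

The forecaster reasoned that a step with no outright break would be strongly exothermic. That driving force should place the transition state early, with both new bonds still long. The forecaster reasoned that the formyl group would make C7 the electrophilic end of the alkene. The nitrogen terminus should then advance further toward C7 than C4 does toward C8. The forecaster expected the quaternary centre growing at C8 to hold the C4-C8 contact longer, next to the acetyl group on C4. For the barrier, the forecaster thought that a small frontier-orbital gap to this alkene should make the dipole reactive. It thought that the acetyl group on C4 should lower the energy of the dipole further. Building a quaternary carbon against a substituted terminus should cost energy, and the forecaster judged this orientation to be the less natural one. The forecaster inferred its barrier from these opposing terms.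

The search for the saddle point ends at a structure with a single imaginary frequency of 303i cm-1, and the path has a single stage. Across the new carbon-carbon contact the optimised structure has C4-C8 at 2.44 Å at the transition state. The forecast of 2.40 Å for C4-C8 turned out 0.04 Å too short, which counts as a hit. At the nitrogen end of the forming ring the distance is N6-C7 at 2.28 Å. The forecast of 2.15 Å for N6-C7 turned out 0.13 Å too short, which counts as a hit. For scale, the finished ring has C4-C8 at 1.54 Å at the product end of the path and N6-C7 at 1.47 Å.

How far have the bonds come at the saddle point? The charges are IAO charges and the bond orders are of Wiberg's kind, in the IAO basis, at B3LYP-D3(BJ)/def2-SVP. On this measure, the bond order of N6-C7 at the transition state, 0.25, is larger than that of C4-C8, 0.18. Expressed as progress along the path, C4-C8 has made 19% of its change in bond order at the transition state, and N6-C7 has made 25% of its change in bond order. Taking the pair as one, the two forming bonds have made 22% of their change in bond order on average, with a synchronicity of 0.86 at the transition state. The motion across the barrier divides as well: C4-C8 makes up 49% of the stretching of the two forming bonds in the imaginary mode, and N6-C7 makes up 51% of the stretching of the two forming bonds in the imaginary mode. Within the framework of the two partners the structure has a C4-N1 bond order of 2.02 at the transition state, a C8-C7 bond order of 1.60 and an N6-N1 bond order of 1.50. The blind forecast that the transition state would be early holds: the saddle point is early.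

What happens to the charge on the way there? Between the molecules, partner A has given up 0.08 e of charge at the transition state, and partner B has taken up 0.08 e of charge at the transition state. At the carbon terminus of the dipole the calculation has C4 with a charge of -0.09 e at the reactant end of the path and C4 with a charge of -0.01 e at the transition state. The nitrogen terminus has N6 with a charge of -0.21 e at the reactant end of the path and N6 with a charge of -0.15 e at the transition state.

The frontier orbitals of the separated partners are the next question. Partner A has the HOMO of partner A at -6.5 eV at B3LYP-D3(BJ)/def2-SVP and the LUMO of partner A at -1.6 eV at B3LYP-D3(BJ)/def2-SVP, and partner B has the HOMO of partner B at -7.1 eV at B3LYP-D3(BJ)/def2-SVP and the LUMO of partner B at -1.9 eV at B3LYP-D3(BJ)/def2-SVP. Pairing them across the two molecules, the gap from the HOMO of partner B to the LUMO of partner A at B3LYP-D3(BJ)/def2-SVP, 5.5 eV, is larger than the gap from the HOMO of partner A to the LUMO of partner B at B3LYP-D3(BJ)/def2-SVP, 4.6 eV.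

Energies enter the account at this point. Energies are given in electronic energy at ωB97M-V/def2-TZVP//B3LYP-D3(BJ)/def2-SVP in the gas phase and a barrier is counted from the separated molecules, unless something else is named. Reaching the saddle-point geometry has a price for each molecule: the electronic distortion energy of partner B at B3LYP-D3(BJ)/def2-SVP in the gas phase, 6.1 kcal/mol, is smaller than that of partner A, 11.8 kcal/mol. Set against that price stands an electronic interaction energy of -16.5 kcal/mol between the two distorted partners at the transition state at B3LYP-D3(BJ)/def2-SVP in the gas phase. The complete step comes with a reaction energy of -68.9 kcal/mol in electronic energy between the separate, relaxed molecules of the two sides at ωB97M-V/def2-TZVP//B3LYP-D3(BJ)/def2-SVP in the gas phase. What remains is the height of the climb, and the calculation arrives at a 6.5 kcal/mol barrier in electronic energy above the separated molecules at ωB97M-V/def2-TZVP//B3LYP-D3(BJ)/def2-SVP in the gas phase. The blind forecast of 14.0 kcal/mol for the barrier in electronic energy above the separated molecules at ωB97M-V/def2-TZVP//B3LYP-D3(BJ)/def2-SVP in the gas phase turned out 7.5 kcal/mol too high.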